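What could the forecaster see? It saw the structures and the bonds that change, and none of the calculated numbers. The step as drawn is `Clc1cc([C@]2(SC[C@@H]([N:1](C)C)CS2)C#N)cc(c1)Cl.[CH3:9][Cl:3]>>c1c([C@]2(C#N)SC[C@H]([N+:1](C)(C)[CH3:9])CS2)cc(Cl)cc1Cl.[Cl-:3]`. The drawing shows a halide displacement at carbon by a tertiary amine. The substrate holds a six-membered ring with two sulfur atoms, and one ring carbon bears a cyano group and a dichlorophenyl group. N1 bears two methyl groups and a ring carbon. C9 is the carbon of the chloromethane, bonded to Cl3. N1-C9 forms and C9-Cl3 breaks.

What could be inferred from this alone? The forecaster reasoned that the separating charges would carry a heavy electrostatic price, so it expected that price to show in the barrier. It reasoned that the sulfur atoms and the dipolar cyano and aryl groups could help to absorb the developing charge. The forecaster thought that this should offset the inductive loss at nitrogen, and it expected a barrier close to that of a simple trialkylamine. It also reasoned that the weak attraction of the initial contact should trim the value slightly. For the geometry, the forecaster reasoned that chloride would depart only with difficulty, so it expected a strongly stretched carbon-chlorine bond. It argued that a good amine donor should make the transition state somewhat earlier than a weak nucleophile would, and it expected this to keep the forming bond long.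

What has to be known now is the height of the step. Both geometries and energies stem from the neural network potential OrbMol v2. The scale is gas-phase electronic energy, from the isolated molecules, if nothing else is said. How much energy does this displacement demand? The calculation arrives at a barrier of 30.1 kcal/mol. The blind guess of 26.0 kcal/mol for the barrier ended up 4.1 kcal/mol too low. A single initial conformer lies behind the barrier.

Next comes the geometry, and with it a definition. GFN2-xTB yielded charges and Wiberg bond orders. What is the arrangement around C9? The saddle point shows an angle N1-C9-Cl3 of 179° at the transition state. How much bonding does each changing bond carry there? The computed values are an N1-C9 bond order of 0.45 at the transition state and a C9-Cl3 bond order of 0.47.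

How long is the breaking bond? The optimised structures have C9-Cl3 measuring 1.78 Å at the path's reactant end and C9-Cl3 measuring 2.36 Å in the transition state. The forecast of 2.40 Å for C9-Cl3 proved 0.04 Å too long.

And the forming bond? Set side by side, the calculation yields N1-C9 of length 1.50 Å at the path's end and N1-C9 measuring 1.89 Å in the transition structure. The guess of 1.97 Å for N1-C9 lay 0.08 Å too long. The potential was trained to match ωB97M-V in def2-TZVPD.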